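`N#C[C:1]#[N+:7][O-:9].COC(=O)[C:8]1=[CH:2]CCC1=O`

What has to be settled before anyone may quote a barrier for this step? To begin with, which atoms take part. The reacting atoms form a ring of five at the transition state: C1, N7 and O9 come from `N#CC#[N+][O-]`, while C2 and C8 come from `COC(=O)C1=CCCC1=O`. In the whole reaction, `N#C[C:1]#[N+:7][O-:9].COC(=O)[C:8]1=[CH:2]CCC1=O>>COC(=O)[C@@:8]12C(=O)CC[C@@H:2]1[C:1](C#N)=[N:7][O:9]2`, C1-C2 forms and O9-C8 forms. C1 carries a cyano group. C8 carries the methyl ester group and is joined to the ketone carbon of a carbocycle of five atoms. C2-C8 drops to a single bond, C1-N7 drops from a triple to a double bond, and the product `COC(=O)[C@]12ON=C(C#N)[C@H]1CCC2=O` holds the new heterocycle fused to that carbocycle.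

How high is the saddle point, and high in what sense? A convention must come ahead of any figure: energies are given in electronic energy at ωB97M-V/def2-TZVP//B3LYP-D3(BJ)/def2-SVP in the gas phase, unless something else is named, and a barrier is counted from the separated molecules. Under that convention the calculation finds a 12.9 kcal/mol barrier in electronic energy above the separated molecules at ωB97M-V/def2-TZVP//B3LYP-D3(BJ)/def2-SVP in the gas phase.

Is that the only number one saddle point can bear? The vibrations are still missing from it. What does the zero-point energy do? Here going from electronic energy to electronic energy with zero-point energy at B3LYP-D3(BJ)/def2-SVP in the gas phase moves the barrier, counted from the separated molecules, by 0.2 kcal/mol, which counts as about the same. With it included, the step has a 13.0 kcal/mol barrier in electronic energy with zero-point energy above the separated molecules at ωB97M-V/def2-TZVP//B3LYP-D3(BJ)/def2-SVP in the gas phase.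

The enthalpy of activation is the difference in enthalpy between the transition state and the reactants, that is, the electronic difference together with the zero-point and thermal corrections. What does that step bring? In the computed frequencies, going from electronic energy to enthalpy at B3LYP-D3(BJ)/def2-SVP in the gas phase moves the barrier, counted from the separated molecules, by 0.3 kcal/mol, which counts as about the same. The result is a 12.6 kcal/mol barrier in enthalpy above the separated molecules at ωB97M-V/def2-TZVP//B3LYP-D3(BJ)/def2-SVP in the gas phase.

Which way does the next step along the ladder move the figure, and by how much? The answer is that going from electronic energy to free energy (harmonic, 1 atm) at B3LYP-D3(BJ)/def2-SVP in the gas phase raises the barrier, counted from the separated molecules, by 11.8 kcal/mol. The optimised structures then yield a 24.7 kcal/mol barrier in free energy (harmonic, 1 atm) above the separated molecules at ωB97M-V/def2-TZVP//B3LYP-D3(BJ)/def2-SVP in the gas phase.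

Does the value depend on how the softest vibrations are handled? With the other treatment, going from electronic energy to free energy (low modes after Grimme, 1 atm) at B3LYP-D3(BJ)/def2-SVP in the gas phase raises the barrier, counted from the separated molecules, by 12.3 kcal/mol. The step then shows a 25.2 kcal/mol barrier in free energy (low modes after Grimme, 1 atm) above the separated molecules at ωB97M-V/def2-TZVP//B3LYP-D3(BJ)/def2-SVP in the gas phase.

Which standard state was meant? For the harmonic treatment with the other standard state, going from electronic energy to free energy (harmonic, 1 M) at B3LYP-D3(BJ)/def2-SVP in the gas phase raises the barrier, counted from the separated molecules, by 9.9 kcal/mol, and the corresponding value is a 22.8 kcal/mol barrier in free energy (harmonic, 1 M) above the separated molecules at ωB97M-V/def2-TZVP//B3LYP-D3(BJ)/def2-SVP in the gas phase. What remains when both choices are changed at once? In that case going from electronic energy to free energy (low modes after Grimme, 1 M) at B3LYP-D3(BJ)/def2-SVP in the gas phase raises the barrier, counted from the separated molecules, by 10.4 kcal/mol. The same saddle point then carries a 23.3 kcal/mol barrier in free energy (low modes after Grimme, 1 M) above the separated molecules at ωB97M-V/def2-TZVP//B3LYP-D3(BJ)/def2-SVP in the gas phase.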